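`C=CC[N+:8](=[CH2:2])[O-:4].C[C:7]#[C:3]C`

Five reacting atoms make up the ring at the saddle point of this step, C2, N8 and O4 from the one molecule and C7 and C3 from the other, and the reaction as drawn is `C=CC[N+:8](=[CH2:2])[O-:4].C[C:7]#[C:3]C>>C=CC[N:8]1[CH2:2][C:7](C)=[C:3](C)[O:4]1`. As drawn, from left to right, this step is a 1,3-dipolar cycloaddition of a nitrone to an alkyne.

Reading the left side: N8 carries the positive formal charge and O4 the negative one, N8 is double-bonded to the methylene end C2, and N8 also bears an allyl group. The partner has a triple bond between C7 and C3, and each of these two atoms bears a methyl group. Two bonds form: C2-C7 and O4-C3. C2-N8 drops to a single bond, and C7-C3 drops to a double bond. The product has a five-membered ring holding N8, C2, C7, C3 and O4, and it carries no formal charges. The double bond of the allyl group is drawn alike on both sides.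

Note to self: the saddle point and the minima on both sides were optimised at B3LYP-D3(BJ)/def2-SVP, and every other level here is a single point on those structures. So, open questions. How high is the barrier at the level of the geometry? What comes out at B3LYP-D3(BJ)/def2-TZVP, where only the basis set changes? And at ωB97X-D/6-311+G(d,p), where functional and basis set both differ? What happens to the reaction energy at each?

Unless something else is named, an energy here is an electronic energy at B3LYP-D3(BJ)/def2-SVP in the gas phase and a barrier is counted from the separated molecules. The calculation gives this step a barrier that comes to 10.1 kcal/mol in electronic energy above the separated molecules at B3LYP-D3(BJ)/def2-SVP in the gas phase. Noted beside it: a reaction energy that comes to -49.4 kcal/mol in electronic energy between the separate, relaxed molecules of the two sides at B3LYP-D3(BJ)/def2-SVP in the gas phase.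

Next, the basis set alone changes. This single point yields a barrier that comes to 14.4 kcal/mol in electronic energy above the separated molecules at B3LYP-D3(BJ)/def2-TZVP//B3LYP-D3(BJ)/def2-SVP in the gas phase. Written as a shift, in electronic energy in the gas phase, the change from B3LYP-D3(BJ)/def2-SVP to B3LYP-D3(BJ)/def2-TZVP//B3LYP-D3(BJ)/def2-SVP raises the barrier, counted from the separated molecules, by 4.3 kcal/mol. Alongside it goes a reaction energy that comes to -42.2 kcal/mol in electronic energy between the separate, relaxed molecules of the two sides at B3LYP-D3(BJ)/def2-TZVP//B3LYP-D3(BJ)/def2-SVP in the gas phase.

Now functional and basis set both change. Here the saddle point carries a barrier that comes to 15.3 kcal/mol in electronic energy above the separated molecules at ωB97X-D/6-311+G(d,p)//B3LYP-D3(BJ)/def2-SVP in the gas phase. Counted as a shift, in electronic energy in the gas phase, the change from B3LYP-D3(BJ)/def2-SVP to ωB97X-D/6-311+G(d,p)//B3LYP-D3(BJ)/def2-SVP raises the barrier, counted from the separated molecules, by 5.2 kcal/mol. The closing entry in my notes is a reaction energy that comes to -48.8 kcal/mol in electronic energy between the separate, relaxed molecules of the two sides at ωB97X-D/6-311+G(d,p)//B3LYP-D3(BJ)/def2-SVP in the gas phase.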